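`C1CCC(/[CH:6]=[CH:8]\[CH2:9][O:2][C:1]#[N:5])C1>>C1CCC([C@@H:6]([N:5]=[C:1]=[O:2])[CH:8]=[CH2:9])C1`

`C[Si](C)(C)/[CH:6]=[CH:8]\[CH2:9][O:2][C:1]#[N:5]>>C[Si](C)(C)[C@@H:6]([CH:8]=[CH2:9])[N:5]=[C:1]=[O:2]`

One class holds both reactions shown: taken from left to right as drawn, either one is a [3,3]-sigmatropic rearrangement of an allylic cyanate or thiocyanate to an isocyanate or isothiocyanate.

What stays the same in both reactions is the chain of six labelled atoms, N5, C1, O2, C9, C8 and C6; the two members differ in the group on C6. On the left-hand side of the cyclopentyl member and of the trimethylsilyl member stands a cyanate: the cyano group, C1 triple-bonded to N5, is joined through O2 to the methylene carbon C9, and C9 is joined to C8, which is double-bonded to C6. On the right-hand side stands an isocyanate, with a terminal alkene at C8 and C9. The right-hand side has the new bond N5-C6, and O2-C9 is lost. C1-O2 rises to a double bond, C9-C8 rises to a double bond, and C8-C6 drops to a single bond; N5-C1, triple on the left-hand side, is double on the right-hand side. The changed group is attached through a ring carbon in the cyclopentyl member and through silicon in the trimethylsilyl member. On each side it sits directly on C6, an atom whose bonds change: an alkene carbon on the left-hand side, and a saturated carbon bearing N5 and C8 on the right-hand side.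

Right-hand side less left-hand side, taken between the reactant and the product, each at its lowest located minimum: that is either member's reaction energy; at neither level is a structure relaxed again: reactants and products stand as optimised at B3LYP-D3(BJ)/def2-SVP; the four reaction energies are electronic energies, computed for the gas phase; lower means further towards the negative; at 1.0 kcal/mol or less apart, two reaction energies are too close to call.

The reaction energies at B3LYP/def2-SVP are -28.3 kcal/mol (the cyclopentyl member) and -29.8 kcal/mol (the trimethylsilyl member), so that the trimethylsilyl member lies 1.5 kcal/mol lower.

At B3LYP-D3(BJ)/def2-SVP the cyclopentyl member shows a reaction energy of -30.2 kcal/mol, the trimethylsilyl member one of -30.4 kcal/mol; with a difference of 0.2 kcal/mol no lower member is named.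

On paper, the trimethylsilyl member's reaction forwards and the cyclopentyl member's backwards add up to an exchange, whose energy is the trimethylsilyl member's reaction energy less the cyclopentyl member's.

The cyclopentyl member's reaction energy shifts by -1.9 kcal/mol between B3LYP/def2-SVP and B3LYP-D3(BJ)/def2-SVP; the trimethylsilyl member's shifts by -0.6 kcal/mol: the difference goes from -1.5 kcal/mol to -0.2 kcal/mol, a change of 1.3 kcal/mol.

The count for this class covers 206 pairs built from 148 reactions: the median sizes are 1.0 kcal/mol for the shift of a reaction energy and 0.7 kcal/mol for the change of a difference; in eight pairs out of ten the change stays at 1.4 kcal/mol or less; of 144 pairs with a lower member at B3LYP/def2-SVP, that member is still the lower at B3LYP-D3(BJ)/def2-SVP in 125, the other one in none, and the call is too close in 19; that count includes this pair.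

Given a further pair from this class, carry the difference at B3LYP/def2-SVP over unchanged; eight times out of ten the difference at B3LYP-D3(BJ)/def2-SVP lies within 1.4 kcal/mol of that; in 125 of the 144 ranked pairs the lower member stays the same; the 0.7 kcal/mol of a difference compares with 1.0 kcal/mol for a reaction energy on its own: larger, though not double; the counts compare one setting with the other and give no verdict on either level.

For this pair the rule is off by 1.3 kcal/mol, a miss within the 1.4 kcal/mol that covers eight pairs in ten; at B3LYP/def2-SVP the lower reaction energy belongs to the trimethylsilyl member; at B3LYP-D3(BJ)/def2-SVP the call is too close.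

How often such an estimate holds was counted on some computed cases of the class; for further cases it may hold less often.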